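`CC(C)[C:5]1=[CH:6][C:9](=O)[C@H:1]1F`

The isopropyl group sits on C5, one of the two alkene carbons of the reactant, and C6, the other alkene carbon, carries a single hydrogen. Fluorine sits on C1, which also carries one hydrogen and is the stereocentre of the molecule. C9 is the carbonyl carbon: it bears the oxygen, and its two remaining neighbours are C6 and C1. The reactant is `CC(C)C1=CC(=O)[C@H]1F`, with the reacting atoms labelled in `CC(C)[C:5]1=[CH:6][C:9](=O)[C@H:1]1F`. Its ring holds four carbons and one carbon-carbon double bond, and it is a cyclic ketone. Read round the ring, the atoms run C1, C5, C6, C9 and back to C1. The fluorine-bearing carbon therefore stands between the carbonyl carbon and the isopropyl-bearing carbon.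

The ring opens at one place: C9-C1 breaks. C9-C6 rises to a double bond. C5-C1 also rises to a double bond. C6-C5 drops to a single bond. The product is `CC(C)/C(C=C=O)=C\F`, labelled `CC(C)/[C:5]([CH:6]=[C:9]=O)=[CH:1]\F`, an open chain with no ring. In it, C9 still bears the oxygen and now has a double bond on either side, one to C6 and one to oxygen, and it forms the cumulated end of the chain. C6 keeps its hydrogen and links this cumulated unit to C5. C5 keeps the isopropyl group and is the branch point, with three carbon neighbours: the isopropyl carbon, C6 and C1. C1 keeps both fluorine and hydrogen and is now an alkene end, with three neighbours in place of four. As drawn, fluorine and the isopropyl group stand cis across the new double bond.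

A card of this reaction's class is counted over 42 reactions that we have computed ourselves, each with a path that joins its two ends; each is, as drawn, an electrocyclic ring opening of a cyclobutenone to a vinylketene; all of them have an alkyl group as their varied group. Energies are electronic energies at ωB97M-V/def2-TZVP//B3LYP-D3(BJ)/def2-SVP in the gas phase; a barrier counts from the minimum at the reactant end of the path. The card's median barrier is 29.1 kcal/mol, and eight of ten of its barriers lie between 25.0 kcal/mol and 33.3 kcal/mol. As an estimate for a member left out, the median of the others has a mean absolute error of 2.5 kcal/mol; for 48% of the members it lies within two kcal/mol. Made without this reaction, the estimate is 29.1 kcal/mol. The calculation gives a barrier of 26.0 kcal/mol. Against the card's middle eight tenths this barrier lies inside the span. The estimate is 3.1 kcal/mol too high; this miss is larger than the card's mean error, 2.5 kcal/mol. At the saddle point, C9-C1 measures 2.09 Å to 2.19 Å in eight of ten of the card's reactions, 2.12 Å by the card's estimate and 2.10 Å in the calculation. Judged by how far the bond changes have come, the transition state is central.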